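A: Here is the step: `CO/[C:9]([CH+:5][CH:4]=[CH2:1])=[CH:2]\Cl>>CO[C:9]1=[CH:5][CH+:4][CH2:1][C@@H:2]1Cl`. One new bond, C1-C2, closes the ring, and as drawn no bond breaks. C1-C4 drops to a single bond, and so does C9-C2, while C5-C9 rises to a double bond.

B: What stays in place?

A: Chlorine stays on C2 and the methoxy group on C9. The drawn product carries a five-membered ring. As drawn, from left to right, this step is a 4 pi electrocyclic ring closure of a pentadienyl cation.

B: How high is the barrier for that closure? And is there one number for it, or several, depending on how the energy is counted?

A: Start with the convention: energies are given in electronic energy at ωB97M-V/def2-TZVP//B3LYP-D3(BJ)/def2-SVP in the gas phase, unless something else is named, and a barrier is counted from the reactant at its lowest located minimum. For the saddle point, the calculation finds a barrier in electronic energy above the reactant at its lowest located minimum at ωB97M-V/def2-TZVP//B3LYP-D3(BJ)/def2-SVP in the gas phase that comes to 4.2 kcal/mol.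

B: Where does the barrier stand once zero-point energy is included?

A: With that term, the step has a barrier in electronic energy with zero-point energy above the reactant at its lowest located minimum at ωB97M-V/def2-TZVP//B3LYP-D3(BJ)/def2-SVP in the gas phase that comes to 4.0 kcal/mol.

B: And in enthalpy?

A: That route leads to a barrier in enthalpy above the reactant at its lowest located minimum at ωB97M-V/def2-TZVP//B3LYP-D3(BJ)/def2-SVP in the gas phase that comes to 3.2 kcal/mol.

B: What is meant by the free energy of activation?

A: It is the gap between the transition state and the reactant, the quantity that enters a rate. For this closure the calculation arrives at a barrier in free energy (harmonic, 1 atm) above the reactant at its lowest located minimum at ωB97M-V/def2-TZVP//B3LYP-D3(BJ)/def2-SVP in the gas phase that comes to 5.9 kcal/mol.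

B: What happens when the low modes are handled another way?

A: The treatment after Grimme brings a barrier in free energy (low modes after Grimme, 1 atm) above the reactant at its lowest located minimum at ωB97M-V/def2-TZVP//B3LYP-D3(BJ)/def2-SVP in the gas phase that comes to 5.1 kcal/mol.

B: And with the other standard state?

A: The harmonic route then has a barrier in free energy (harmonic, 1 M) above the reactant at its lowest located minimum at ωB97M-V/def2-TZVP//B3LYP-D3(BJ)/def2-SVP in the gas phase that comes to 5.9 kcal/mol. The Grimme route has a barrier in free energy (low modes after Grimme, 1 M) above the reactant at its lowest located minimum at ωB97M-V/def2-TZVP//B3LYP-D3(BJ)/def2-SVP in the gas phase that comes to 5.1 kcal/mol.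

B: Now keep the geometries and swap the level. What does each one give?

A: Side by side, on the geometries optimised at B3LYP-D3(BJ)/def2-SVP, the saddle point's and those of the minima on both sides, the barrier in electronic energy above the reactant at its lowest located minimum in the gas phase comes to 6.8 kcal/mol at B3LYP-D3(BJ)/def2-SVP, 7.2 kcal/mol at B3LYP/6-31G(d), 5.2 kcal/mol at M06-2X/6-31G(d), 4.5 kcal/mol at PBE0-D3(BJ)/def2-TZVP and 4.2 kcal/mol at ωB97M-V/def2-TZVP.

B: What is each shift against the level of the geometries themselves?

A: Begin with the small-basis hybrid: going from B3LYP-D3(BJ)/def2-SVP to B3LYP/6-31G(d)//B3LYP-D3(BJ)/def2-SVP, in electronic energy in the gas phase, moves the barrier, counted from the reactant at its lowest located minimum, by 0.4 kcal/mol, which counts as about the same (this shift includes the effect of dropping the dispersion correction).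

B: The next functional?

A: There, going from B3LYP-D3(BJ)/def2-SVP to M06-2X/6-31G(d)//B3LYP-D3(BJ)/def2-SVP, in electronic energy in the gas phase, lowers the barrier, counted from the reactant at its lowest located minimum, by 1.6 kcal/mol.

B: And the remaining one?

A: Here, going from B3LYP-D3(BJ)/def2-SVP to PBE0-D3(BJ)/def2-TZVP//B3LYP-D3(BJ)/def2-SVP, in electronic energy in the gas phase, lowers the barrier, counted from the reactant at its lowest located minimum, by 2.3 kcal/mol.

B: Where does the step lead?

A: The step shows a reaction energy of -42.2 kcal/mol in electronic energy between the minima at the two ends of the path at ωB97M-V/def2-TZVP//B3LYP-D3(BJ)/def2-SVP in the gas phase. It also shows a reaction energy of -34.8 kcal/mol in electronic energy between the minima at the two ends of the path at B3LYP-D3(BJ)/def2-SVP in the gas phase.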